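The question: which bonds change in the step `CO[C:5]1=[C:1](F)[CH2:8][N:6]=[N:3][CH2:7]1>>CO[C:5]([C:1](F)=[CH2:8])=[CH2:7].[N:6]#[N:3]`, and how high is its barrier?

The reactant `CO[C:5]1=[C:1](F)[CH2:8][N:6]=[N:3][CH2:7]1` is a six-membered ring; read round it, the atoms are C5, C1, C8, N6, N3 and C7. C5 bears the methoxy group and C1 bears the fluorine, and these two neighbours are joined by the one carbon-carbon double bond of the ring. Each of them has a methylene neighbour: C8 stands next to C1, and C7 stands next to C5. The two methylene carbons hold the nitrogen pair, C8 on N6 and C7 on N3, and the two nitrogens are joined by a double bond. The substituted alkene carbons therefore lie opposite the nitrogen pair, and the methylene groups are the links between them.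

The products show what has to happen. The nitrogen pair leaves as `[N:6]#[N:3]`, so both carbon-nitrogen bonds of the ring must go: C8-N6 breaks and C7-N3 breaks. No bond forms between atoms that were unbonded. What stays behind is the chain of four carbons C8, C1, C5 and C7, drawn as `[CH2:8]=[C:1](F)[C:5](=[CH2:7])OC`, and its bonds are rearranged in the same step. C8-C1 rises to a double bond, C5-C7 rises to a double bond, and C1-C5 drops to a single bond. N3-N6 rises to a triple bond. The fluorine stays on C1 and the methoxy group stays on C5, and both methylene carbons become the ends of the chain.

The two bonds that break are different as drawn: C8-N6 lies on the side of the fluorine, C7-N3 on the side of the methoxy group. How high, then, is the barrier for this step?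

No structure was relaxed in a solvent: each number there rests on single points at the gas-phase geometries and is set against the gas phase; energies are electronic, at B3LYP-D3(BJ)/def2-SVP, the barrier counted from the minimum at the reactant end of the path; 0.5 kcal/mol or less counts as about the same. For this extrusion of the nitrogen pair, the calculation finds a barrier of 9.1 kcal/mol in the gas phase. For acetonitrile, the conductor-like model raises the barrier by 1.2 kcal/mol; SMD raises it by 1.8 kcal/mol. For toluene, the conductor-like model raises the barrier by 0.7 kcal/mol; SMD raises it by 1.2 kcal/mol. Acetonitrile and toluene leave the barrier about where the other does, 0.5 kcal/mol apart, both in the conductor-like model. By charge is meant the IAO charge. The labelled atoms are the six ring atoms as drawn, C5, C1, C8, N6, N3 and C7, and the bonds that change at them are C8-N6 and C7-N3, which break, C8-C1 and C5-C7, which rise to double bonds, N3-N6, which rises to a triple bond, and C1-C5, which drops to a single bond. Signs aside, the labelled atoms bear about as much charge at the transition state as at the reactant end of the path. In every 100 steps computed alike whose labelled atoms bear about as much charge, signs aside, at the transition state, acetonitrile in the conductor-like model lowers the barrier in 51, raises it in 16 and leaves it about the same in 33: this step belongs to the 16 with the higher barrier; in SMD acetonitrile raises this step's barrier.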